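`C[N:8]=[C:5]=Nc1ccccc1Cl.C[C:6](=[O:4])[OH:7]`

Student: Which bonds change when acetic acid adds to this carbodiimide, and what barrier does the step have?

Tutor: Begin with what stands around the reacting atoms. In the carbodiimide, the central carbon C5 has a double bond to each of its two nitrogens, and those nitrogens are its only neighbours, with no hydrogen and no carbon on C5. N8 carries a methyl group. The other nitrogen carries a benzene ring, and that ring has a chlorine on the carbon next to the one bonded to the nitrogen. In acetic acid, C6 carries a methyl group, a double bond to O4 and a single bond to O7, and O7 holds the acidic hydrogen H7. Written out with these labels, the reaction is `C[N:8]=[C:5]=Nc1ccccc1Cl.C[C:6](=[O:4])[OH:7]>>C[NH:8]/[C:5](=N/c1ccccc1Cl)[O:4][C:6](C)=[O:7]`. As drawn, from left to right, this step is an addition of a carboxylic acid to a carbodiimide over a ring of six, giving the O-acylisourea.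

Now take the atoms one at a time, from left to right. O4, the carbonyl oxygen of the acid, bonds to C5, and C5-O4 is a new bond. H7 passes from O7 to N8: O7-H7 breaks and N8-H7 forms. N8-C5 drops to a single bond. On the acid's side, O4-C6 drops to a single bond and C6-O7 rises to a double bond. In the product, N8 holds its methyl group, the former H7 and C5; O4 links C5 to C6, and O7 is the carbonyl oxygen of an acetyl group.

One level serves throughout, B3LYP-D3(BJ)/def2-SVP, and the energies are electronic; a barrier is counted from the separated molecules; every structure stays as optimised in the gas phase; a solvent model changes the energy alone. The barrier of this step is 3.2 kcal/mol in the gas phase, 5.5 kcal/mol in a conductor-like polarizable continuum model of toluene; that makes a shift of +2.3 kcal/mol. Taking the 31 counted steps of the class together, eight of ten shifts lie from +1.7 kcal/mol to +2.6 kcal/mol, around a median of +2.3 kcal/mol; this step, itself counted, lies within that span. If a further step of this class is in question, the barrier in the conductor-like model of toluene is estimated as the one in the gas phase plus 2.3 kcal/mol; the margin on that is 0.6 kcal/mol, the span's greatest distance from the median; no error of a continuum model is in that margin, only the spread of the shift. For the step at hand, 3.2 kcal/mol plus 2.3 kcal/mol gives 5.5 kcal/mol, the very value computed in the conductor-like model of toluene, to the tenth; had nothing been added, 2.3 kcal/mol would lie between the two. This step's gas-phase barrier is better taken from ωB97M-V/def2-TZVP, which on the same geometries gives 9.6 kcal/mol.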